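Which of the two orientations of the ring closure between `CC(C)/[CH:2]=[S+:3]/[O-:5]` and `[CH:1]#[C:4]CCCC` has the lower barrier, and by how much?

In the molecule with sulfur, C2 carries an isopropyl group and one hydrogen and is double-bonded to S3, and S3 carries O5. As drawn, S3 bears a formal positive charge and O5 a formal negative charge. In the other molecule, C1 is the terminal carbon with its hydrogen, C4 carries a butyl chain, and a triple bond joins the two. New bonds must join C2 and O5 to C1 and C4, and this can happen in two ways.

On the substituted carbon at oxygen path, C2-C1 and O5-C4 form, which gives `CCCC[C:4]1=[CH:1][C@@H:2](C(C)C)[S:3][O:5]1`: the butyl-bearing C4 ends up on O5 and the isopropyl-bearing C2 on C1. On the substituted carbon at carbon path, C2-C4 and O5-C1 form, which gives `CCCC[C:4]1=[CH:1][O:5][S:3][C@H:2]1C(C)C`: here C4 is bonded to C2 and C1 to O5. On both paths C2-S3 drops to a single bond and C1-C4 drops to a double bond. Each product has a five-membered ring of S3, O5 and the three carbons C1, C2 and C4.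

The forecaster reasoned that O5 would be the nucleophilic end of the dipole and that C2 would be its electrophilic end. It reasoned that C1 would carry the larger frontier coefficient and that C4 would be the better place for positive charge. The forecaster expected C2 to attack C1 on the oxygen path with the butyl chain supporting the charge on C4 until O5 closed the ring. That orientation should also keep the isopropyl and butyl groups apart on opposite sides of the forming ring. The forecaster thought that on the other path the isopropyl and butyl groups would collide at the forming C2-C4 bond and that O5 would meet C1 in a poorer electronic match. The forecaster expected that the substituted carbon at oxygen path would have the lower barrier, and it guessed a definite size for the gap.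

Energies are given in electronic energy at ωB97M-V/def2-TZVP//B3LYP-D3(BJ)/def2-SVP in the gas phase, unless something else is named, and a barrier is counted from the separated molecules. On the order of the two barriers, the blind forecast that the substituted carbon at oxygen path would have the lower barrier holds: the barrier in electronic energy above the separated molecules at ωB97M-V/def2-TZVP//B3LYP-D3(BJ)/def2-SVP in the gas phase on the substituted carbon at oxygen path, 20.5 kcal/mol, is lower than that on the substituted carbon at carbon path, 23.5 kcal/mol. The blind forecast of 3.0 kcal/mol for the gap by which the substituted carbon at oxygen path would lie below the other, both barriers taken in electronic energy above the separated molecules at ωB97M-V/def2-TZVP//B3LYP-D3(BJ)/def2-SVP in the gas phase, came out exactly right, which counts as a hit.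

Set side by side, the substituted carbon at oxygen path is favoured over the substituted carbon at carbon path, of the paths computed. In energy, the barrier in electronic energy above the separated molecules at ωB97M-V/def2-TZVP//B3LYP-D3(BJ)/def2-SVP in the gas phase of the substituted carbon at oxygen path lies 3.0 kcal/mol below that of the substituted carbon at carbon path.

Now the transition states, where the reacting atoms on each path form a ring of five atoms. Bond orders are Wiberg bond orders in the IAO basis, at B3LYP-D3(BJ)/def2-SVP. How far have the two new bonds come on the substituted carbon at oxygen path? C2-C1 has covered 37% of the way to its product bond order at the transition state of the substituted carbon at oxygen path, and O5-C4 has covered 23% of the way to its product bond order. On average the two forming bonds stand at 30% of their change in bond order.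

The same question goes to the substituted carbon at carbon path. C2-C4 has covered 33% of the way to its product bond order at the transition state of the substituted carbon at carbon path, and O5-C1 has covered 28% of the way to its product bond order. At the transition state of the substituted carbon at carbon path, C2-C4 and O5-C1 are about equally far along. On average the two forming bonds stand at 31% of their change in bond order at the transition state of the substituted carbon at carbon path. As to position along the reaction, the transition state is early in both paths.

Where do the two saddle points differ? On the overall progress of bond making, the mean share of their change in bond order that the two forming bonds have made at the transition state of the substituted carbon at carbon path, 31%, and that at the transition state of the substituted carbon at oxygen path, 30%, are about the same. The next measure is synchronicity: the synchronicity at the transition state of the substituted carbon at carbon path, 0.92, is larger than that at the transition state of the substituted carbon at oxygen path, 0.76.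

The two products remain to be compared. The reaction energy in electronic energy between the separate, relaxed molecules of the two sides at ωB97M-V/def2-TZVP//B3LYP-D3(BJ)/def2-SVP in the gas phase on the substituted carbon at carbon path, -51.8 kcal/mol, is higher than that on the substituted carbon at oxygen path, -55.2 kcal/mol. A second pair of barriers completes the comparison: the barrier in electronic energy above the separated molecules at B3LYP-D3(BJ)/def2-SVP in the gas phase on the substituted carbon at oxygen path, 10.1 kcal/mol, is lower than that on the substituted carbon at carbon path, 12.7 kcal/mol.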